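`C/[N+:3]([CH2-:2])=[CH:1]/[C:4](C)=O.CC(=O)[C:8](C)=[CH2:7]`

Student: How do these two molecules become a ring, how high is the barrier, and where does the transition state lie?

Tutor: Begin with the bonds that have to be made and broken. C1-C7 and C2-C8 form, C1-N3 and C7-C8 drop to single bonds, and no bond breaks outright. The step as drawn is `C/[N+:3]([CH2-:2])=[CH:1]/[C:4](C)=O.CC(=O)[C:8](C)=[CH2:7]>>CC(=O)[C@:8]1(C)[CH2:2][N:3](C)[C@H:1]([C:4](C)=O)[CH2:7]1`. As drawn, from left to right, this step is a 1,3-dipolar cycloaddition of an azomethine ylide to an alkene.

Now read the structures atom by atom. In the ylide, N3 carries the formal positive charge and a methyl group, and it stands between C1 and C2. C2 is a methylene end with the formal negative charge. C1 bears one hydrogen and an acetyl group, whose carbonyl carbon is C4. In the alkene, C7 is the methylene end, and C8 bears a methyl group and an acetyl group. So C7 ends up joined to C1, and C8 to C2. The ring of the drawn product is five-membered, with a neutral nitrogen in it and two stereocentres. Both acetyl groups stay in place in the product, one on C1 and one on C8. N3 keeps its methyl group. C1-C4 and C2-N3 are drawn as single bonds on both sides of the arrow. The transition state in this calculation has the exo shape.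

Two conventions come in here. Unless something else is named, barriers are counted from the complex of the two partners and given in electronic energy, in the gas phase, at B3LYP-D3(BJ)/def2-SVP. By bond order is meant the Wiberg bond order in the IAO basis.

Look at the atom pairs C1 and C7, and C2 and C8. 26% into the stretch of the path in which the bonds change, the electronic energy at B3LYP-D3(BJ)/def2-SVP in the gas phase stands at 7.0 kcal/mol above the complex of the two partners; C1-C7 is 2.53 Å long (bond order 0.17), C2-C8 is 2.51 Å long (0.15).

Where does the transition state lie? The transition state lies at 44% of the stretch of the path in which the bonds change.

How high is that point? The climb comes to a 9.1 kcal/mol barrier above the complex of the two partners, in electronic energy at B3LYP-D3(BJ)/def2-SVP in the gas phase. Beside it stands an 11.0 kcal/mol barrier above the complex of the two partners, in electronic energy at ωB97M-V/def2-TZVP//B3LYP-D3(BJ)/def2-SVP in the gas phase.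

Is the transition state early or late? Early or late is judged here by the bond orders: on average the two forming bonds have come 33% of their way at the transition state (early under 40%, late over 60%), which makes it early; the place on the way, in per cent of the stretch, is a second measure.

The path runs in one stage.

Now turn again to C1-C7 and C2-C8. 75% into the stretch of the path in which the bonds change, the electronic energy at B3LYP-D3(BJ)/def2-SVP in the gas phase stands at 2.8 kcal/mol below the complex of the two partners; C1-C7 is 1.99 Å long (bond order 0.70), C2-C8 is 1.90 Å long (0.72).

The path goes on beyond the point at 75% of that stretch: the energy there is still 27.7 kcal/mol above the minimum at the product end of the path. The calculation gives a -30.5 kcal/mol reaction energy between the minima at the two ends of the path, in electronic energy at B3LYP-D3(BJ)/def2-SVP in the gas phase. On the same geometries the more reliable ωB97M-V/def2-TZVP gives this step a reaction energy of -39.4 kcal/mol.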